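How high is the barrier of the step `C[C:3]1(C)[C:4](CC#N)=[CH:9][CH2:8][S:1]1(=O)=O>>C[C:3](C)=[C:4](CC#N)[CH:9]=[CH2:8].O=[S:1]=O` at each level of theory applied to its structures?

Two bonds have to break, C3-S1 and C8-S1, and as drawn no new pair of atoms is joined. The reactant is a five-membered ring that holds the sulfur with its two oxygens, and the carbon next to the sulfur on one side carries two methyl groups. A side chain ending in the cyano group is attached to C4. C3-C4 rises to a double bond, C9-C8 rises to a double bond, and C4-C9 drops to a single bond. As drawn, from left to right, this step is a cheletropic loss of sulfur dioxide from a 3-sulfolene to a diene.

The saddle point and the minima on both sides were optimised at B3LYP-D3(BJ)/def2-SVP, and every other level is a single point on those geometries. The setting, unless another is named: electronic energy, B3LYP-D3(BJ)/def2-SVP, the gas phase, with a barrier measured from the reactant at its lowest located minimum. How high is the barrier at the geometry's own level? What does each single point give? What separates the two sides of the step at each level? How far does each single-point barrier stand from the first one?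

The calculation assigns this step a barrier that comes to 22.8 kcal/mol in electronic energy above the reactant at its lowest located minimum at B3LYP-D3(BJ)/def2-SVP in the gas phase. A single point on the same structures brings a barrier that comes to 33.2 kcal/mol in electronic energy above the reactant at its lowest located minimum at M06-2X/6-31G(d)//B3LYP-D3(BJ)/def2-SVP in the gas phase. The next single point yields a barrier that comes to 30.4 kcal/mol in electronic energy above the reactant at its lowest located minimum at PBE0-D3(BJ)/def2-SVP//B3LYP-D3(BJ)/def2-SVP in the gas phase. Two levels remain, which share a functional and differ in basis set. With the first basis set of this pair, the step has a barrier that comes to 32.0 kcal/mol in electronic energy above the reactant at its lowest located minimum at ωB97X-D/def2-SVP//B3LYP-D3(BJ)/def2-SVP in the gas phase. With the second, it has a barrier that comes to 32.4 kcal/mol in electronic energy above the reactant at its lowest located minimum at ωB97X-D/6-311+G(d,p)//B3LYP-D3(BJ)/def2-SVP in the gas phase.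

Now the two sides of the step, taken in the same sequence of levels. The optimised structures come with a reaction energy of 12.3 kcal/mol in electronic energy between the separate, relaxed molecules of the two sides at B3LYP-D3(BJ)/def2-SVP in the gas phase. The first single point brings a reaction energy of 19.5 kcal/mol in electronic energy between the separate, relaxed molecules of the two sides at M06-2X/6-31G(d)//B3LYP-D3(BJ)/def2-SVP in the gas phase. The second yields a reaction energy of 23.2 kcal/mol in electronic energy between the separate, relaxed molecules of the two sides at PBE0-D3(BJ)/def2-SVP//B3LYP-D3(BJ)/def2-SVP in the gas phase. The pair that shares a functional opens with a reaction energy of 16.6 kcal/mol in electronic energy between the separate, relaxed molecules of the two sides at ωB97X-D/def2-SVP//B3LYP-D3(BJ)/def2-SVP in the gas phase. Its other member has a reaction energy of 15.3 kcal/mol in electronic energy between the separate, relaxed molecules of the two sides at ωB97X-D/6-311+G(d,p)//B3LYP-D3(BJ)/def2-SVP in the gas phase.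

There remains the distance of each barrier from the one at the geometry's own level. For the first single point, from B3LYP-D3(BJ)/def2-SVP to M06-2X/6-31G(d)//B3LYP-D3(BJ)/def2-SVP the barrier, counted from the reactant at its lowest located minimum, rises by 10.4 kcal/mol; both barriers are in electronic energy in the gas phase. For the second, from B3LYP-D3(BJ)/def2-SVP to PBE0-D3(BJ)/def2-SVP//B3LYP-D3(BJ)/def2-SVP the barrier, counted from the reactant at its lowest located minimum, rises by 7.6 kcal/mol; both barriers are in electronic energy in the gas phase. Within the pair that shares a functional, from B3LYP-D3(BJ)/def2-SVP to ωB97X-D/def2-SVP//B3LYP-D3(BJ)/def2-SVP the barrier, counted from the reactant at its lowest located minimum, rises by 9.2 kcal/mol; both barriers are in electronic energy in the gas phase. For its other member, from B3LYP-D3(BJ)/def2-SVP to ωB97X-D/6-311+G(d,p)//B3LYP-D3(BJ)/def2-SVP the barrier, counted from the reactant at its lowest located minimum, rises by 9.6 kcal/mol; both barriers are in electronic energy in the gas phase.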